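Let us begin with what sits on the reacting atoms in `C[C:2](C)=[S+:1][O-:8].COC(=O)[C:9](OC(C)=O)=[CH2:7]>>COC(=O)[C@:9]1(OC(C)=O)[C:2](C)(C)[S:1][O:8][CH2:7]1`. Take the left-hand partner. C2 carries two methyl groups and has a double bond to S1; S1 bears a formal plus charge and holds O8, which bears a formal minus charge. Now the other partner: what stands on its double bond? C9 carries two groups, a methyl ester joined through its carbonyl carbon and an acetoxy group joined through oxygen. C7, the other atom of that double bond, is a methylene end with two hydrogens and no further group. So one alkene carbon holds both groups, and the other holds hydrogens alone.

Which atom meets which? Read the right-hand side. C2 is bonded to C9 there, and O8 is bonded to C7. So two bonds form, C2-C9 and O8-C7, and you can walk round a closed ring of five atoms in the product: C9, C2, S1, O8, C7, and back to C9. What becomes of the two double bonds? C2-S1 drops to a single bond, and C9-C7 drops to a single bond. S1 and O8 carry no formal charge on the right, and the line between them is single on both sides. Does anything leave? No: each atom of both partners stands in the product. Look at the new neighbours as well. C9 holds the ester carbon, the acetoxy oxygen, C2 and C7, four different neighbours, so it is a stereocentre. C2 holds its two methyl groups, S1 and C9, so neither C2 nor C9 bears a hydrogen in the product.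

What does the saddle point look like? The reacting atoms form a ring of five atoms there, and the calculation has this transition state endo, with the carbonyl group of the methyl ester s-cis to the C9-C7 double bond.

No structure was relaxed in a solvent: each number there rests on single points at the gas-phase geometries and is set against the gas phase; energies are electronic, at B3LYP-D3(BJ)/def2-SVP, the barrier counted from the complex of the two partners; 0.5 kcal/mol or less counts as about the same. The calculation finds a barrier of 17.7 kcal/mol in the gas phase for this step. In acetonitrile the conductor-like model raises the barrier by 1.5 kcal/mol and SMD raises it by 1.2 kcal/mol. In toluene the conductor-like model raises the barrier by 0.7 kcal/mol and SMD raises it by 0.5 kcal/mol: the second counts as about the same as in the gas phase. In the conductor-like model the barrier comes out 0.8 kcal/mol higher in acetonitrile than in toluene. Charges are IAO charges. The labelled atoms are C2, S1 and O8 of the sulfur partner and C7 and C9 of the alkene partner; at them C2-C9 and O8-C7 form, and C2-S1 and C9-C7 drop to single bonds. The labelled atoms bear 0.66 e less charge, whatever its sign, at the transition state than at the reactant end of the path. In every 100 steps computed alike whose labelled atoms bear over 0.10 e less charge, signs aside, at the transition state, acetonitrile in the conductor-like model lowers the barrier in 31, raises it in 33 and leaves it about the same in 36: this step belongs to the 33 with the higher barrier; in SMD acetonitrile raises this step's barrier. A basis as small as def2-SVP describes oxidised sulfur poorly. On the same geometries the more reliable ωB97M-V/def2-TZVP gives this step a gas-phase barrier of 25.9 kcal/mol.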